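`FC(F)(F)c1cc(NC(=O)c2c([c:1]c(-c3ccccc3)c(c2)Br)OC[CH:8]=[CH2:9])cc(C(F)(F)F)c1`

C1 is a ring carbon drawn as a radical centre. One neighbouring ring carbon bears a phenyl group, and the other bears an ether oxygen. That oxygen carries the allyl chain, in which C8 is the inner alkene carbon and C9 the methylene end. Further round the ring stand a bromine and an amide group, whose nitrogen bears a ring with two trifluoromethyl groups. The step as drawn is `FC(F)(F)c1cc(NC(=O)c2c([c:1]c(-c3ccccc3)c(c2)Br)OC[CH:8]=[CH2:9])cc(C(F)(F)F)c1>>c1c(c([c:1]2[C@@H:8](COc2c1C(Nc1cc(C(F)(F)F)cc(c1)C(F)(F)F)=O)[CH2:9])-c1ccccc1)Br`

The drawing shows a closure of a five-membered ring by an aryl radical at an allyl group.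

Which bonds change? The new bond C8-C1 forms, and C9-C8 turns into a single bond.

What would one expect from the structures alone? The forecaster reasoned that the short tether through the ether oxygen would hold the alkene near C1. It reasoned that the main cost would be rotating the allyl chain out of its resting arrangement. The phenyl group next to C1 should add only a small penalty. It expected the bromine and amide groups to make the radical slightly more electrophilic and the barrier slightly lower. The forecaster reasoned that trading an alkene pi bond for a carbon-carbon sigma bond would give an early transition state. It expected the forming bond to be long there. The forecaster thought the ring would keep that bond from being very long.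

How far apart are the reacting atoms at the saddle point? The computed saddle point has C8-C1 measuring 2.38 Å in the transition structure, beside C9-C8 of length 1.34 Å at the saddle. The guess of 2.31 Å for C8-C1 is 0.07 Å shorter than the calculated value. For comparison, the reactant shows C9-C8 measuring 1.32 Å at the path's start. The product shows C8-C1 of length 1.52 Å at the path's end, beside C9-C8 of length 1.48 Å at the product end of the path.

How high is the barrier? Gas-phase electronic energy is meant, counted from the path's first minimum. A neural network potential named OrbMol v2 gave energies and coordinates. The calculation arrives at a barrier of 1.2 kcal/mol. The blind guess of 5.5 kcal/mol for the barrier lies 4.3 kcal/mol over the calculated value. The path began from one starting conformer.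

And the energy of the product? The step comes out with a reaction energy that comes to -36.5 kcal/mol from one end of the path to the other. The potential imitates ωB97M-V/def2-TZVPD.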